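`FC(F)[C:8]#[N+:4][S-:2].C[C:9](C)=[CH:6]C=O>>C[C:9]1(C)[S:2][N:4]=[C:8](C(F)F)[C@H:6]1C=O`

`C[C:8]#[N+:4][S-:2].C[C:9](C)=[CH:6]C=O>>C[C:8]1=[N:4][S:2][C:9](C)(C)[C@H:6]1C=O`

Read from left to right, both reactions drawn here are of one class: each is a 1,3-dipolar cycloaddition of a nitrile sulfide to an alkene.

The single change from one reaction to the other is the group on C8: the difluoromethyl member has a carbon with two fluorines and one hydrogen there, and the methyl member has a methyl group. The rest of the two drawings is the same, except that the products are drawn with opposite configurations at C6; that choice is arbitrary, as each reaction gives both enantiomers. In each member the nitrile sulfide is a chain of three atoms, C8, N4 and S2, with a triple bond between C8 and N4, a positive charge on N4 and a negative charge on S2. The other partner, the same in both members, is an unsaturated aldehyde: C9 carries two methyl groups, C6 carries one hydrogen and the aldehyde group, and a double bond joins C6 and C9. In both members two bonds form: C8-C6 and S2-C9. No bond breaks as drawn. C6-C9 drops to a single bond, and the triple bond C8-N4 is drawn as a double bond in the product. The changed group stands directly on C8, an atom that takes a new bond. Each product is a five-membered ring in which sulfur and nitrogen are joined to each other. In that ring, C9 keeps its two methyl groups, C8 keeps the difluoromethyl or methyl group, and C6 keeps its hydrogen and aldehyde group.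

A barrier means, for both members, the height above the separated molecules; each structure is the one optimised at B3LYP-D3(BJ)/def2-SVP, whatever the level of its energy; the barriers are given in electronic energy, in the gas phase; which barrier is the lower is said only for gaps over 1.0 kcal/mol.

For the difluoromethyl member the barrier at M06-2X/def2-TZVP is 5.8 kcal/mol, for the methyl member it is 7.3 kcal/mol; between the two lies a gap of 1.5 kcal/mol, the difluoromethyl member being the lower.

The difluoromethyl member's barrier stands at 4.7 kcal/mol and the methyl member's at 6.1 kcal/mol at ωB97M-V/def2-TZVP; between the two lies a gap of 1.4 kcal/mol, the difluoromethyl member being the lower.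

Going from M06-2X/def2-TZVP to ωB97M-V/def2-TZVP, the barrier of the difluoromethyl member moves by -1.1 kcal/mol, that of the methyl member by -1.2 kcal/mol; the gap, the methyl member's barrier less the difluoromethyl member's, goes from +1.5 kcal/mol to +1.4 kcal/mol: a move of 0.1 kcal/mol.

Across 1,039 counted pairs of 586 reactions in this class, a single barrier moves by a median of 1.3 kcal/mol, the gap of a pair by a median of 0.3 kcal/mol, signs left aside; eight of ten gaps stay within 0.5 kcal/mol; of the 696 pairs whose gap is called at M06-2X/def2-TZVP, the order at ωB97M-V/def2-TZVP is the same in 641, the reverse in none and too close to call in 55; this pair is among those counted.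

Should a further pair of this class come up, take the gap at M06-2X/def2-TZVP as the estimate of the gap at ωB97M-V/def2-TZVP, usually to within 0.5 kcal/mol; a barrier by itself moves by 1.3 kcal/mol in the median, at least twice as far as a gap (0.3 kcal/mol); how true either level is lies outside these numbers.

This pair's gap moves by 0.1 kcal/mol, within the allowance of 0.5 kcal/mol; the difluoromethyl member has the lower barrier at M06-2X/def2-TZVP and at ωB97M-V/def2-TZVP alike: the order holds.

How often such an estimate holds was counted on some computed cases of the class; for further cases it may hold less often.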